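`CCOC(=O)[C:3](=[CH2:2])[CH2:5][S@:7](C)=[O:1]`

Five atoms make up the ring in which the bonds change at the transition state: O1, S7, C5, C3 and C2. The reaction as drawn is `CCOC(=O)[C:3](=[CH2:2])[CH2:5][S@:7](C)=[O:1]>>CCOC(=O)[C:3]([CH2:2][O:1][S:7]C)=[CH2:5]`. The reactant is a sulfoxide whose sulfur, S7, carries the oxygen O1 by a double bond, a methyl group and the methylene carbon C5. C5 is joined to C3, and C3 is double-bonded to the terminal methylene carbon C2. C3 also bears an ethyl ester group, attached through the ester's carbonyl carbon; C2 and C5 carry hydrogens apart from their bonds within the ring. In the one step drawn, C2-O1 forms, joining the sulfoxide oxygen to the terminal carbon of the alkene, and C5-S7 breaks, detaching the sulfur from its methylene carbon. Within the ring, C2-C3 drops to a single bond, C3-C5 rises to a double bond, and S7-O1 drops to a single bond. The product is a sulfenate ester: C2 now bears oxygen, S7 holds O1 and the methyl group, and C5 is a terminal methylene.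

A card (a summary in numbers, counted over reactions of one class) of this reaction's class rests on 32 reactions that we have computed ourselves; each is, as drawn, a [2,3]-sigmatropic rearrangement of an allylic sulfoxide or selenoxide (the Mislow-Evans type); without exception they start from allyl methyl sulfoxide, an allyl methyl sulfoxide with a group on the middle carbon, an (E) group on the far end carbon or two methyl groups on the far end carbon of the allyl part, or a sulfoxide with an unsubstituted allyl group and a carbon group other than methyl on sulfur; each holds 6 to 11 non-hydrogen atoms in all. Energies are electronic energies at ωB97M-V/def2-TZVP//B3LYP-D3(BJ)/def2-SVP in the gas phase; a barrier counts from the minimum at the reactant end of the path. On the card the middle eight tenths of the barriers run from 23.8 kcal/mol to 28.6 kcal/mol, around a median of 25.6 kcal/mol. The card checks itself: one member is left out and estimated by the median of the rest, and so each in turn; the mean miss is 1.6 kcal/mol, and 75% of the members are met within two kcal/mol. The other members' median gives this reaction 25.6 kcal/mol. The barrier that the calculation finds for this reaction is 23.7 kcal/mol. Against the card's middle eight tenths this barrier lies at the span's lower edge, within 0.1 kcal/mol of that end. By 1.9 kcal/mol the estimate is too high: a miss about as large as the card's mean error, 1.6 kcal/mol. At the saddle point, for C2-O1 the card's middle eight tenths run from 2.02 Å to 2.12 Å, the card's estimate is 2.07 Å, the calculated length 1.97 Å; for C5-S7 the card's middle eight tenths run from 2.42 Å to 2.54 Å, the card's estimate is 2.49 Å, the calculated length 2.36 Å.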